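`CC(=O)c1ccc([C@:3]2(C(F)(F)F)[CH2:5][C:8](=O)[O:1]2)cc1`

C3 carries four different groups as drawn: a trifluoromethyl group, a phenyl ring with an acetyl group para to C3, the ring oxygen O1 and the methylene carbon C5. The whole step is drawn as `CC(=O)c1ccc([C@:3]2(C(F)(F)F)[CH2:5][C:8](=O)[O:1]2)cc1>>CC(=O)c1ccc([C:3](C(F)(F)F)=[CH2:5])cc1.O=[C:8]=[O:1]`. The step drawn here, read from left to right, is a loss of carbon dioxide from a beta-lactone ([2+2] cycloreversion to an alkene).

What does the ring look like? It holds four atoms, C3, C5, C8 and O1, linked in that order, with O1 closing back onto C3. C8 is the carbonyl carbon: beside C5 and O1 it bears a doubly bonded oxygen outside the ring. C5 bears two hydrogens and has no other substituent. The trifluoromethyl group and the phenyl ring both stand on C3, and neither stands on C5 or C8. O1 has single bonds to C3 and C8.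

Which bonds change? Two ring bonds break: C5-C8 and C3-O1. They lie on opposite sides of the ring and share no atom. The other two ring bonds stay in place, and each rises to a double bond: C5-C3 and O1-C8. The bonds of the trifluoromethyl group, the phenyl ring and the acetyl group are the same on both sides of the arrow, and no atom on either side has a formal charge.

What comes out? The ring is gone, and two molecules stand in its place. One is the alkene `[CH2:5]=[C:3](c1ccc(C(C)=O)cc1)C(F)(F)F`, whose new double bond joins C3 to C5: C3 now bears the phenyl ring and the trifluoromethyl group, and C5 is a terminal methylene end. C3 is no longer a stereocentre. The other is `O=[C:8]=[O:1]`, in which C8 bears two doubly bonded oxygens, O1 and the former carbonyl oxygen, and has no bond to carbon.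

In this class one molecule passes through the saddle point; level, geometries and harmonic frequencies: B3LYP-D3(BJ)/def2-SVP, gas phase; both barriers count from the reactant at its lowest located minimum. Vibrations keep half a quantum each even at absolute zero: the zero-point energy; its change on the way to the saddle point goes into the barrier. 38.5 kcal/mol in electronic energy, 36.3 kcal/mol with zero-point energy: a correction of -2.2 kcal/mol. Over 170 counted reactions of the class: a median of -2.4 kcal/mol, -2.8 kcal/mol to -2.0 kcal/mol for four in five. Among these reactions a correction of -2.4 kcal/mol brought the electronic barrier to the one with zero-point energy, within a margin of 0.4 kcal/mol, in at least four cases in five. What the median correction gives here, 36.1 kcal/mol, misses the computed 36.3 kcal/mol by 0.2 kcal/mol: inside the margin. On the same geometries the more reliable ωB97M-V/def2-TZVP gives this step an electronic barrier of 46.6 kcal/mol.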